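Bonds to make and break, straight off the drawing `CC[C:9](=[C:8]=[O:6])[C:5](C)=[O:2].C[C:10](C(F)(F)F)=[O:4]>>CC[C:9]1=[C:5](C)[O:2][C@:10](C)(C(F)(F)F)[O:4][C:8]1=[O:6]`: new are O2-C10 and C8-O4, and no two bonded atoms part.

As drawn, from left to right, this step is a [4+2] cycloaddition of an alpha-oxoketene with a carbonyl compound to a 1,3-dioxin-4-one.

Left side, two molecules. `CC[C:9](=[C:8]=[O:6])[C:5](C)=[O:2]` is the alpha-oxoketene: C9 is double-bonded to C8, C8 is double-bonded to O6, and C9 also carries an ethyl group and an acetyl group, whose carbonyl is C5 with O2. `C[C:10](=[O:4])C(F)(F)F` is a ketone: its carbonyl is C10 with O4, and C10 carries a methyl group and a trifluoromethyl group.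

Right side, one molecule: `CC[C:9]1=[C:5](C)[O:2][C@:10](C)(C(F)(F)F)[O:4][C:8]1=[O:6]`. It has a single six-membered ring of four carbons and two oxygens. The ring runs C9, C5, O2, C10, O4, C8 and back to C9.

O2-C10 joins the acetyl oxygen to the carbonyl carbon of the ketone. C8-O4 joins the central ketene carbon to the ketone oxygen. C5-C9 rises to a double bond. O2-C5, C10-O4 and C9-C8 each drop to a single bond.

Now the reacting atoms in the product. C10 has four different neighbours, O2, O4, a methyl group and a trifluoromethyl group, and it is drawn as a stereocentre with one configuration. C8 bears O4 beside the doubly bonded O6, an ester carbon as drawn. C5 bears O2 and a methyl group, and C9 bears an ethyl group.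

A reaction energy is the difference between the separate, relaxed molecules of the two sides; only the level of the energy changes: the geometries are those of B3LYP-D3(BJ)/def2-SVP; all energies are electronic energies in the gas phase.

For this step the calculation gives a reaction energy of -26.3 kcal/mol at B3LYP/def2-SVP and of -33.5 kcal/mol at B3LYP-D3(BJ)/def2-SVP; that is a shift of -7.2 kcal/mol.

Over 473 counted steps of this class, the median shift is -6.1 kcal/mol, with eight of ten between -7.6 kcal/mol and -4.3 kcal/mol; this step is among those counted and lies inside that span.

As to a further step of the class, take 6.1 kcal/mol off its reaction energy at B3LYP/def2-SVP to estimate the one at B3LYP-D3(BJ)/def2-SVP, allowing 1.8 kcal/mol, that span's farthest reach from its median; that margin is on the change of level alone.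

This step by the rule: -26.3 kcal/mol less 6.1 kcal/mol comes to -32.4 kcal/mol; the calculation at B3LYP-D3(BJ)/def2-SVP has -33.5 kcal/mol; 1.1 kcal/mol apart, inside the margin.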